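`CC[C@@:4]1(CC#N)[CH2:6][C:9](=O)[O:8]1`

Take C6-C9 and C4-O8, the two bonds that have to break, and find their atom labels in the reaction as drawn: `CC[C@@:4]1(CC#N)[CH2:6][C:9](=O)[O:8]1>>CC[C:4](CC#N)=[CH2:6].O=[C:9]=[O:8]`. As drawn, from left to right, this step is a loss of carbon dioxide from a beta-lactone ([2+2] cycloreversion to an alkene).

What are you looking at on the left? The reactant is a single molecule built on a four-membered ring, and you can walk round that ring: C4, C6, C9, O8, and back to C4. C9 is the carbonyl carbon: it carries a doubly bonded oxygen outside the ring and is singly bonded to O8 and to C6. O8 is the ring oxygen, joined to C9 and to C4. C6 is a methylene carbon with two hydrogens. And C4? It bears no hydrogen: its four neighbours are O8, C6, an ethyl group and a cyanomethyl group, and it is the one stereocentre in the drawn molecule.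

Now which bonds change? C6-C9 breaks and C4-O8 breaks, and these two are opposite edges of the ring. What of the other two edges? Each joins a pair of atoms that are bonded in the reactant: C6-C4 rises to a double bond, and O8-C9 rises to a double bond. The ethyl group and the cyano group carry none of the changing bonds.

What stands on the right? Two separate molecules. C4 and C6 are the ends of a new carbon-carbon double bond, with the ethyl and cyanomethyl groups on C4 and two hydrogens on C6. C9 now bears two doubly bonded oxygens, O8 and the carbonyl oxygen of the reactant, and that molecule is carbon dioxide.

B3LYP-D3(BJ)/def2-SVP, gas phase, for energies, geometries and harmonic frequencies alike; in this class one molecule passes through the saddle point, and both barriers count from the reactant at its lowest located minimum. Zero-point energy is what a molecule's vibrations keep at absolute zero; a barrier takes in its change from starting point to saddle point. The barrier goes from 35.8 kcal/mol in electronic energy to 33.3 kcal/mol with zero-point energy: by -2.5 kcal/mol. 170 reactions counted for the class: a median correction of -2.4 kcal/mol, four in five between -2.8 kcal/mol and -2.0 kcal/mol. A margin of 0.4 kcal/mol around the electronic barrier less 2.4 kcal/mol took in at least four in five of these reactions: keep it for a further reaction. 35.8 kcal/mol less 2.4 kcal/mol leaves 33.4 kcal/mol; computed: 33.3 kcal/mol; the gap, 0.1 kcal/mol, lies inside the margin.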